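What does it take for the bridged ketone in `CO[C:3]1=[C:1](OC)[C@H:4]2CC[C@@H:7]1[C:6]2=[O:5]>>CO[C:3]1=[CH:7]CC[CH:4]=[C:1]1OC.[C-:6]#[O+:5]` to give up its carbonyl group as carbon monoxide?

Two bonds have to break, C4-C6 and C7-C6, and none has to form between atoms that were apart. The other changes fall on bonds that are already there. C4-C1 rises to a double bond, and so does C3-C7. C1-C3 drops to a single bond. C6-O5, a double bond as drawn, stands as a triple bond in the departing fragment.

Now look at where these atoms sit in the reactant, `CO[C:3]1=[C:1](OC)[C@H:4]2CC[C@@H:7]1[C:6]2=[O:5]`. C6 is the carbonyl carbon, bonded to O5, C4 and C7. C4 and C7 are the bridgeheads, each with one hydrogen. C4 is joined to C1, and C7 is joined to C3. C1 and C3 are the alkene carbons, each bearing a methoxy group. Counting C3, C1, C4, the two methylene carbons and C7 gives a six-membered ring, and C6 spans that ring as a one-atom bridge between C4 and C7.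

Cut C6 out and the six-membered ring stays whole. One way to keep count of the electrons: the pair of C4-C6 ends up between C4 and C1, the pair of the old double bond ends up between C3 and C7, and the pair of C7-C6 stays on C6 as the lone pair of carbon monoxide. What remains is `CO[C:3]1=[CH:7]CC[CH:4]=[C:1]1OC`, with its double bonds joined through C1-C3 and both methoxy groups still in place. The other product is `[C-]#[O+]`.

The remaining question is the height of the pass between these structures.

No structure was relaxed in a solvent: each number there rests on single points at the gas-phase geometries and is set against the gas phase; energies are electronic, at B3LYP-D3(BJ)/def2-SVP, the barrier counted from the minimum at the reactant end of the path; 0.5 kcal/mol or less counts as about the same. The calculation assigns the loss of C6 and O5 a barrier of 31.8 kcal/mol in the gas phase. In the conductor-like model acetonitrile raises the barrier by 1.4 kcal/mol and toluene raises it by 0.8 kcal/mol. In SMD acetonitrile raises the barrier by 2.4 kcal/mol and toluene raises it by 1.9 kcal/mol. Between the conductor-like model and SMD the barrier differs most for toluene: by 1.1 kcal/mol, SMD's being the higher. By charge is meant the IAO charge. The labelled atoms are the alkene carbons C1 and C3, the bridgeheads C4 and C7, and the carbonyl pair C6 and O5; at them C4-C6 and C7-C6 break, C4-C1 and C3-C7 rise to double bonds, C1-C3 drops to a single bond, and C6-O5 becomes the triple bond of carbon monoxide. The labelled atoms bear 0.26 e less charge, whatever its sign, at the transition state than at the reactant end of the path. Of every 100 steps computed alike whose labelled atoms bear over 0.10 e less charge, signs aside, at the transition state, acetonitrile in the conductor-like model lowers the barrier in 31, leaves it about the same in 36 and raises it in 33: this step is one of the 33 with the higher barrier; in SMD acetonitrile raises this step's barrier.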